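In `C[C@@H:5]1[CH:2]=[C:8](c2cccc(C#N)c2)[CH2:9][N:1]=[N:6]1>>C/[CH:5]=[CH:2]/[C:8](c1cccc(C#N)c1)=[CH2:9].[N:1]#[N:6]`, C5 carries a methyl group and one hydrogen, C2 one hydrogen, C8 an aryl group, and C9 two hydrogens. The step drawn here, read from left to right, is a retro-Diels-Alder loss of dinitrogen from a 3,6-dihydropyridazine to a diene. The reactant is a six-membered ring of four carbons and two adjacent nitrogens. The aryl group is a phenyl ring with a cyano group meta to its point of attachment. C5 is the stereocentre of the reactant. C2 and C8 share the carbon-carbon double bond of the ring, and N1 and N6 share the nitrogen-nitrogen double bond. N6 is bonded to C5, and N1 is bonded to C9. Two bonds break, C5-N6 and C9-N1, and these are the only links between the nitrogen pair and the carbons. N1-N6 rises to a triple bond, and the pair leaves as dinitrogen, `N#N`. C5-C2 rises to a double bond, C8-C9 rises to a double bond, and C2-C8 drops to a single bond. The four carbons then make up the open-chain diene `[CH2:9]=[C:8](/[CH:2]=[CH:5]/C)c1cccc(C#N)c1`, in which C9 is a methylene end and the aryl group stands on an inner carbon of the diene. The methyl group and C8 are drawn trans across C5-C2, and C5 is no longer a stereocentre. Nothing was optimised in a solvent model: the gas-phase geometries are kept, and the energy in such a model is computed on them as they are; barriers are heights above the reactant at its lowest located minimum; barriers are told in electronic energy, at B3LYP-D3(BJ)/def2-SVP. From a conductor-like polarizable continuum model of acetonitrile to the SMD (solvation model based on density) continuum model of acetonitrile this step's barrier goes from 10.6 kcal/mol to 11.2 kcal/mol: the change of model shifts the barrier by +0.6 kcal/mol. With 345 steps of this class counted, this change of model moves the barrier by +0.7 kcal/mol in the median; +0.5 kcal/mol to +0.9 kcal/mol covers eight of ten steps; this step belongs to those counted and lies within that span. For a further step that belongs to this class, the estimate of the barrier in the SMD model of acetonitrile is the value in the conductor-like model of acetonitrile plus 0.7 kcal/mol, plus or minus 0.2 kcal/mol, the span's greatest distance from the median; the margin is on the shift alone, not on how true either model is. With this step's own numbers the rule reads 10.6 kcal/mol plus 0.7 kcal/mol, or 11.3 kcal/mol, while the SMD model of acetonitrile gives 11.2 kcal/mol, and that leaves 0.1 kcal/mol, inside the margin; without the 0.7 kcal/mol of the rule the gap is 0.6 kcal/mol.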